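`COc1cccc([C:3]2=[CH:5][CH2:6][C:1](=[O:2])[C@H:4]2C)c1`

I look at the groups first. C3 carries an aryl ring with a methoxy group. C4 carries a methyl group and stands between C3 and the carbonyl carbon C1. C6 is a methylene group next to C1. C5 sits between C6 and C3 and is doubly bonded to C3. These five carbons make one five-membered ring.

The step as drawn is `COc1cccc([C:3]2=[CH:5][CH2:6][C:1](=[O:2])[C@H:4]2C)c1>>COc1cccc(/[C:3]([CH:5]=[CH2:6])=[CH:4]/C)c1.[C-:1]#[O+:2]`.

I read the changes off it. C6-C1 breaks and C4-C1 breaks. C6-C5 rises to a double bond, C3-C4 rises to a double bond, and C5-C3 drops to a single bond. C1-O2 rises to the triple bond of carbon monoxide.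

The step drawn here, read from left to right, is a cheletropic loss of carbon monoxide from a cyclic ketone to a diene.

Now I take a blind forecast made from these structures. The forecaster reasoned that C1 must give up two strong single bonds at once. It thought carbon monoxide would gain its triple-bond character only gradually along the path. The forecaster expected the aryl group and the methyl group to help only modestly. It concluded that the step would stay hard.

For the reaction energy, the forecaster reasoned that the two lost single bonds would be offset by the triple bond of carbon monoxide, the new double bond and the conjugation of the aryl diene. It expected a step close to balance, slightly uphill in electronic energy.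

I need a convention before any number. Unless something else is named, an energy here is an electronic energy at ωB97M-V/def2-TZVP on geometries from B3LYP-D3(BJ)/def2-SVP in the gas phase, and a barrier is counted from the reactant at its lowest located minimum. The saddle point stands at a barrier in electronic energy above the reactant at its lowest located minimum at ωB97M-V/def2-TZVP//B3LYP-D3(BJ)/def2-SVP in the gas phase that comes to 60.2 kcal/mol. The blind forecast of 62.0 kcal/mol for the barrier in electronic energy above the reactant at its lowest located minimum at ωB97M-V/def2-TZVP//B3LYP-D3(BJ)/def2-SVP in the gas phase came out 1.8 kcal/mol too high, which counts as a hit.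

I leave the bare electronic energy now. Next comes a barrier in electronic energy with zero-point energy above the reactant at its lowest located minimum at ωB97M-V/def2-TZVP//B3LYP-D3(BJ)/def2-SVP in the gas phase that comes to 57.4 kcal/mol. Then I write down a barrier in enthalpy above the reactant at its lowest located minimum at ωB97M-V/def2-TZVP//B3LYP-D3(BJ)/def2-SVP in the gas phase that comes to 58.0 kcal/mol. The step then has a barrier in free energy (harmonic, 1 atm) above the reactant at its lowest located minimum at ωB97M-V/def2-TZVP//B3LYP-D3(BJ)/def2-SVP in the gas phase that comes to 56.5 kcal/mol. I treat the low modes separately and get a barrier in free energy (low modes after Grimme, 1 atm) above the reactant at its lowest located minimum at ωB97M-V/def2-TZVP//B3LYP-D3(BJ)/def2-SVP in the gas phase that comes to 56.7 kcal/mol.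

For a dissolved species, the standard state is the reference concentration at which its free energy is quoted. I change the reference and note a barrier in free energy (harmonic, 1 M) above the reactant at its lowest located minimum at ωB97M-V/def2-TZVP//B3LYP-D3(BJ)/def2-SVP in the gas phase that comes to 56.5 kcal/mol. The low-mode version is a barrier in free energy (low modes after Grimme, 1 M) above the reactant at its lowest located minimum at ωB97M-V/def2-TZVP//B3LYP-D3(BJ)/def2-SVP in the gas phase that comes to 56.7 kcal/mol.

Now I keep the geometries and swap the level. On the geometries optimised at B3LYP-D3(BJ)/def2-SVP, the saddle point's and those of the minima on both sides, the barrier in electronic energy above the reactant at its lowest located minimum in the gas phase comes to 58.0 kcal/mol at B3LYP-D3(BJ)/def2-SVP, 57.8 kcal/mol at M06-2X/6-311+G(d,p), 60.0 kcal/mol at M06-2X/6-31G(d) and 60.2 kcal/mol at ωB97M-V/def2-TZVP. I set two of these against the geometry's own level. In electronic energy in the gas phase, the change from B3LYP-D3(BJ)/def2-SVP to M06-2X/6-311+G(d,p)//B3LYP-D3(BJ)/def2-SVP moves the barrier, counted from the reactant at its lowest located minimum, by 0.2 kcal/mol, which counts as about the same. Then, in electronic energy in the gas phase, the change from B3LYP-D3(BJ)/def2-SVP to M06-2X/6-31G(d)//B3LYP-D3(BJ)/def2-SVP raises the barrier, counted from the reactant at its lowest located minimum, by 2.0 kcal/mol.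

I add the continuum models last. Going from the gas phase to a conductor-like polarizable continuum model of toluene at B3LYP-D3(BJ)/def2-SVP, in electronic energy, raises the barrier, counted from the reactant at its lowest located minimum, by 1.1 kcal/mol. Next, going from the gas phase to the SMD (solvation model based on density) continuum model of toluene at B3LYP-D3(BJ)/def2-SVP, in electronic energy, raises the barrier, counted from the reactant at its lowest located minimum, by 2.3 kcal/mol. Then, going from the gas phase to a conductor-like polarizable continuum model of acetonitrile at B3LYP-D3(BJ)/def2-SVP, in electronic energy, raises the barrier, counted from the reactant at its lowest located minimum, by 2.0 kcal/mol. Finally, going from the gas phase to the SMD (solvation model based on density) continuum model of acetonitrile at B3LYP-D3(BJ)/def2-SVP, in electronic energy, raises the barrier, counted from the reactant at its lowest located minimum, by 3.1 kcal/mol.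

Where does the step lead? The step has a reaction energy in electronic energy between the minima at the two ends of the path at ωB97M-V/def2-TZVP//B3LYP-D3(BJ)/def2-SVP in the gas phase that comes to 27.1 kcal/mol. It also has a reaction energy in electronic energy between the minima at the two ends of the path at B3LYP-D3(BJ)/def2-SVP in the gas phase that comes to 31.2 kcal/mol. I close with a reaction energy in electronic energy between the separate, relaxed molecules of the two sides at ωB97M-V/def2-TZVP//B3LYP-D3(BJ)/def2-SVP in the gas phase that comes to 26.8 kcal/mol. The blind forecast of 5.0 kcal/mol for the reaction energy in electronic energy between the separate, relaxed molecules of the two sides at ωB97M-V/def2-TZVP//B3LYP-D3(BJ)/def2-SVP in the gas phase came out 21.8 kcal/mol too low.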